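Notes to self, reading the groups at the reacting atoms straight off the drawing: `CO[B:8](OC)[CH2:4][C:1]#[CH:5].FC(F)[CH:2]=[O:9]>>CO[B:8](OC)[O:9][C@H:2](C(F)F)[CH:5]=[C:1]=[CH2:4]`. On the left, `CO[B:8](OC)[CH2:4][C:1]#[CH:5]` has a boron, B8, carrying two methoxy groups and bonded to the methylene carbon C4; C4 is bonded to C1, and C1 is triply bonded to the terminal carbon C5, which bears one hydrogen. Its partner `FC(F)[CH:2]=[O:9]` is difluoroacetaldehyde: the carbonyl carbon C2 bears one hydrogen and a difluoromethyl group and is double-bonded to O9.

As drawn, from left to right, this step is a propargylboration of an aldehyde, in which the far end of the triple bond takes the carbonyl carbon over a ring of six.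

On the right stands the single product `CO[B:8](OC)[O:9][C@H:2](C(F)F)[CH:5]=[C:1]=[CH2:4]`, an allene with C4, C1 and C5 in a row. C4 is its terminal methylene, and C5 bears one hydrogen and is bonded to C2. C2 keeps its hydrogen and difluoromethyl group and is drawn with a defined configuration. O9 links C2 to B8, which bears three oxygens in all. New on this side are C5-C2 and B8-O9, and C4-B8 is gone: boron passes from C4 to O9. O9-C2 drops to a single bond, C5-C1 is drawn double where it was triple, and C1-C4 rises to a double bond.

One set of geometries, optimised at B3LYP-D3(BJ)/def2-SVP, serves both levels; electronic energies in the gas phase are used throughout; by reaction energy is meant the difference between the separate, relaxed molecules of the two sides. From M06-2X/def2-TZVP to ωB97M-V/def2-TZVP this step's reaction energy goes from -53.4 kcal/mol to -51.1 kcal/mol; that is a shift of +2.3 kcal/mol. Over 34 counted steps of this class, the median shift is +1.7 kcal/mol and eight of ten fall between +1.4 kcal/mol and +2.3 kcal/mol; this step is among those counted and lies at the upper end of that span. On a further step of the class, add 1.7 kcal/mol to the value at M06-2X/def2-TZVP, and the result estimates its reaction energy at ωB97M-V/def2-TZVP, allowing 0.6 kcal/mol, that span's farthest reach from its median; the margin is on the shift between the two levels alone, not on how accurate either level is. This step by the rule: -53.4 kcal/mol plus 1.7 kcal/mol comes to -51.7 kcal/mol, where ωB97M-V/def2-TZVP gives -51.1 kcal/mol; 0.6 kcal/mol apart, inside the margin.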